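`CCC(=O)c1ccc([C:1]#[N+:5][S-:9])cc1.Br[C:7]#[CH:2]>>CCC(=O)c1ccc(-[c:1]2[n:5][s:9][cH:2][c:7]2Br)cc1`

`COCc1ccc([C:1]#[N+:5][S-:9])cc1.Br[C:7]#[CH:2]>>COCc1ccc(-[c:1]2[n:5][s:9][cH:2][c:7]2Br)cc1`

The two reactions drawn here belong to one class: read from left to right, each is a 1,3-dipolar cycloaddition of a nitrile sulfide to an alkyne.

The single change between the two structures lies in the group on the benzene ring: the propanoyl member carries a propanoyl group, the methoxymethyl member a methoxymethyl group. In the propanoyl group, a ketone carbonyl carbon is bonded directly to the ring and bears an ethyl chain. In the methoxymethyl group, a methylene carbon is bonded to the ring and bears the oxygen of a methoxy unit. Either group stands para to the ring carbon that carries C1. It sits further off: on no atom that gains a bond and next to none. In both members the dipole is an aryl nitrile sulfide: C1 is triply bonded to N5, N5 bears a formal positive charge, and S9, bonded to N5, bears a formal negative charge. The alkyne is the same in both reactions, with a triple bond C7-C2; C7 carries bromine and C2 carries hydrogen. Two bonds form: C1-C7 joins the nitrile carbon to the brominated alkyne carbon, and S9-C2 joins sulfur to the alkyne carbon that carries hydrogen. No bond breaks as drawn; C1-N5 and C7-C2, triple in the reactants, stand as ring bonds in the products. Each product is an isothiazole, a five-membered ring of three carbons, one nitrogen and one sulfur, with nitrogen and sulfur adjacent. The ring carbon next to nitrogen carries the substituted benzene ring, its neighbouring carbon carries bromine, and the carbon next to sulfur carries hydrogen.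

The geometries come from B3LYP-D3(BJ)/def2-SVP for both levels; a gap is called only where it is larger than 1.0 kcal/mol; a barrier means, for both members, the height above the separated molecules; the kind of energy and the medium stay the same throughout: electronic energy, in the gas phase.

At B3LYP-D3(BJ)/def2-SVP the barrier is 9.2 kcal/mol for the propanoyl member and 7.6 kcal/mol for the methoxymethyl member: the two lie 1.6 kcal/mol apart, and the methoxymethyl member has the lower barrier.

The propanoyl member's barrier stands at 10.5 kcal/mol and the methoxymethyl member's at 9.4 kcal/mol at B3LYP-D3(BJ)/def2-TZVP; the gap is 1.1 kcal/mol, and the lower barrier is the methoxymethyl member's.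

Going from B3LYP-D3(BJ)/def2-SVP to B3LYP-D3(BJ)/def2-TZVP, the barrier of the propanoyl member moves by +1.3 kcal/mol, that of the methoxymethyl member by +1.8 kcal/mol; the gap, the methoxymethyl member's barrier less the propanoyl member's, goes from -1.6 kcal/mol to -1.1 kcal/mol: a move of 0.5 kcal/mol.

Among 312 counted pairs that 247 reactions of the class form, a gap moves by 0.2 kcal/mol in the median where a barrier moves by 2.2 kcal/mol (sizes alone), and by 0.6 kcal/mol or less in eight pairs of ten; the order that is called at B3LYP-D3(BJ)/def2-SVP, in 99 pairs, stands at B3LYP-D3(BJ)/def2-TZVP in 81, is turned round in none and is too close to call in 18; this pair is one of those counted.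

As for a further pair of this class, carry the gap over from B3LYP-D3(BJ)/def2-SVP to B3LYP-D3(BJ)/def2-TZVP unchanged and allow 0.6 kcal/mol, which covers eight cases of ten; against a gap's 0.2 kcal/mol, a barrier's own median move is 2.2 kcal/mol: twice as much or more; these numbers are on the change of level alone, not on how true either level is.

This pair's own move of the gap, 0.5 kcal/mol, lies within the 0.6 kcal/mol that covers eight cases of ten; and the order stands: the lower barrier is the methoxymethyl member's at B3LYP-D3(BJ)/def2-SVP and at B3LYP-D3(BJ)/def2-TZVP.

How often such an estimate holds was counted on some computed cases of the class; for further cases it may hold less often.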